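`O=[C:4]1[CH2:6][CH:8]=[CH:3][C@@H:1](Cc2ccccc2)[O:2]1`

The bonds to be made and broken run among the labelled atoms C1, O2, C3, C4, C6 and C8 of the reaction as drawn: `O=[C:4]1[CH2:6][CH:8]=[CH:3][C@@H:1](Cc2ccccc2)[O:2]1>>O=[C:4]=[O:2].c1ccc(C/[CH:1]=[CH:3]/[CH:8]=[CH2:6])cc1`. The step drawn here, read from left to right, is a retro-hetero-Diels-Alder loss of carbon dioxide from a 3,6-dihydro-2-pyranone to a diene. On the left stands `O=[C:4]1[CH2:6][CH:8]=[CH:3][C@@H:1](Cc2ccccc2)[O:2]1`, a six-membered cyclic ester with a benzyl group on the ring. On the right stand carbon dioxide, `O=[C:4]=[O:2]`, and the open-chain diene `[CH2:6]=[CH:8]/[CH:3]=[CH:1]/Cc1ccccc1`, a chain of four carbons with a benzyl group at one end. Two ring bonds are gone on the product side: C6-C4, between the carbonyl carbon and the ring methylene, and C1-O2, between the ring oxygen and the carbon that bears the benzyl group. No pair of atoms unbonded in the reactant is joined in the products; each new double bond lies between atoms already bonded. O2-C4 rises to a double bond, and C4 and O2, with the carbonyl oxygen on C4, make up the carbon dioxide. C6-C8 rises to a double bond, C3-C1 rises to a double bond, and C8-C3 drops to a single bond. C6 is the terminal methylene carbon of the diene. C1 holds the one stereocentre of the reactant, with a hydrogen and the benzyl group on it; in the diene C1 is a doubly bonded carbon and the stereocentre is gone. The C3-C1 double bond is drawn trans, with the benzyl group and C8 on opposite sides. The level is B3LYP-D3(BJ)/def2-SVP in the gas phase, for geometries and harmonic frequencies too; both reaction energies are taken between the separate, relaxed molecules of the two sides, the reactant side's energy being taken off the product side's; in this class one molecule becomes two. This step's reaction energy is 5.8 kcal/mol in electronic energy and 1.8 kcal/mol with zero-point energy: a correction of -4.0 kcal/mol. Zero-point energy is what vibrations hold even at absolute zero; two molecules made from one have fewer vibrations together than the one had. Class aside, over 8,144 computed steps in which one molecule becomes two, none larger than 24 non-hydrogen atoms, the corrections centre on a median of -3.8 kcal/mol, with four in five between -5.0 kcal/mol and -2.4 kcal/mol; a step of an unknown class can go by this: take 3.8 kcal/mol off its electronic reaction energy, give or take 1.4 kcal/mol. Within the class, over 492 counted steps, the correction has its median at -3.6 kcal/mol; -3.9 kcal/mol to -3.3 kcal/mol holds four of five; this step lies under that range. On a further step of the class the estimate of the reaction energy with zero-point energy is its electronic reaction energy less 3.6 kcal/mol, give or take 0.3 kcal/mol (how far that range reaches from its median); such a margin covers the correction alone and says nothing of how accurate either reaction energy is. For this step the count of molecules alone leads to 2.0 kcal/mol, the calculation to 1.8 kcal/mol: a gap of 0.2 kcal/mol, inside the count's margin of 1.4 kcal/mol. By the class's rule the estimate is 5.8 kcal/mol less 3.6 kcal/mol, or 2.2 kcal/mol: a gap of 0.4 kcal/mol to the computed 1.8 kcal/mol, outside that rule's margin of 0.3 kcal/mol; here the coarser rule comes nearer.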